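`C(=N/NC(=O)/C(C#N)=C/c1ccc([cH:7][cH:4]1)N(C)C)(/C)c1c(c2c(cc(O)cc2)oc1=O)O.F[C:6](F)F`

The bonds at stake are C7-C6 and C4-C7 in `C(=N/NC(=O)/C(C#N)=C/c1ccc([cH:7][cH:4]1)N(C)C)(/C)c1c(c2c(cc(O)cc2)oc1=O)O.F[C:6](F)F>>F[C:6](F)(F)[C@@H:7]1C(N(C)C)=CC=C([CH:4]1)/C=C(/C(=O)N/N=C(/c1c(O)c2ccc(cc2oc1=O)O)C)C#N`. C7-C6 forms, and C4-C7, a bond of the aromatic ring, becomes a single bond. No bond breaks as drawn. The drawing shows an addition of a small carbon radical to a carbon of a six-membered aromatic ring.

In the trifluoromethyl radical, C6 bears three fluorine atoms and the unpaired electron. In the substrate, C7 and C4 are neighbouring ring carbons, each bearing hydrogen. C7 stands next to the ring carbon with the dimethylamino group, and C4 stands next to the ring carbon with the alkene side chain. The product has C7 bearing hydrogen and the trifluoromethyl group, and the unpaired electron is drawn on C4. The other four ring carbons are drawn with two double bonds.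

How long is the forming bond at the transition state, and how does the ring bond there compare with its length on either side? The optimised structure has C7-C6 measuring 2.19 Å at the saddle point and a C4-C7 distance of 1.41 Å at the saddle point. For the ring bond, the calculation places a C4-C7 distance of 1.38 Å at the start of the path. The other side of this step has C4-C7 at 1.50 Å at the path's product end and a C7-C6 distance of 1.54 Å in the path's last minimum.

How high does the barrier lie, and where does the step end? For the energies, the zero is the isolated molecules, with gas-phase electronic energy. OrbMol v2 (a neural network potential) produced energies and coordinates. The step has a 3.0 kcal/mol barrier. Its balance is a -21.6 kcal/mol reaction energy between the separated, relaxed molecules of both sides. The path began from a single starting conformer. The potential imitates ωB97M-V with def2-TZVPD. The energy of the separated reactants was raised by four tenths of a kcal/mol, a shift fitted to DFT on similar steps.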